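Right, the drawing comes before anything else: `C[C:2]#[N+:4][N-:1]/[CH:9]=[N:7]/c1cccc(Cl)c1>>C[c:2]1[n:4][n:1][cH:9][n:7]1-c1cccc(Cl)c1`

On the left, C2 carries a methyl group and has a triple bond to N4. N4 bears the formal plus charge. N1, next to it, bears the formal minus charge. N1 is joined to C9, a carbon with one hydrogen. C9 has a double bond to N7. N7 carries a phenyl ring, and that ring has a chlorine meta to N7. I write the chain out: C2, N4, N1, C9, N7. Its two ends are C2 and N7, and they are the atoms I keep my eye on.

As drawn, from left to right, this step is a ring closure of an N-imidoyl nitrile imine to a 4H-1,2,4-triazole.

Now the right side. The methyl group is still on C2. The chlorine-bearing phenyl ring is still on N7. The hydrogen is still on C9. The product holds a five-membered ring. C2-N7 is the new bond, and the drawing shows no bond broken. Written with alternating bonds, the ring tells me three more things: C2-N4 drops to a double bond, N1-C9 rises to a double bond, and C9-N7 drops to a single bond.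

I settle my terms now. By bond order is meant the Wiberg bond order in the IAO basis, by charge the IAO charge. Unless something else is named, an energy here is an electronic energy at B3LYP-D3(BJ)/def2-SVP in the gas phase and a barrier is counted from the minimum at the reactant end of the path. The path runs in one stage.

I go along the path from the reactant end. Where does the transition state lie? The transition state lies at 15% of the stretch of the path in which the bonds change.

How high does it stand? The calculation finds a barrier of 6.1 kcal/mol in electronic energy above the minimum at the reactant end of the path at B3LYP-D3(BJ)/def2-SVP in the gas phase. Beside it stands a barrier of 4.7 kcal/mol in electronic energy above the minimum at the reactant end of the path at ωB97M-V/def2-TZVP//B3LYP-D3(BJ)/def2-SVP in the gas phase.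

How far has the bond change come at that saddle point? Judged by how far the bond change has come at the transition state, 11% (under 40% early, over 60% late), the transition state is early; the per cent of the stretch says where it lies on the way, which is another measure.

I move on along the path. The bond to watch is C2-N7, so I read its length and order at the next point. Once 24% of the stretch of the path in which the bonds change lies behind, the electronic energy at B3LYP-D3(BJ)/def2-SVP in the gas phase has come to 5.8 kcal/mol above the minimum at the reactant end of the path; C2-N7 measures 2.35 Å (bond order 0.25).

At what point does C2-N7 reach the midpoint of its change? C2-N7 has made half of its change by 56% of the stretch of the path in which the bonds change.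

I take one more reading of C2-N7, with N7 and C2 still my two atoms. Once 74% of the stretch of the path in which the bonds change lies behind, the electronic energy at B3LYP-D3(BJ)/def2-SVP in the gas phase has come to 13.5 kcal/mol below the minimum at the reactant end of the path; C2-N7 measures 1.75 Å (bond order 0.85).

The path goes on beyond the point at 74% of that stretch: the energy there is still 34.4 kcal/mol above the minimum at the product end of the path. For the whole step the calculation gives a -47.9 kcal/mol reaction energy in electronic energy between the minima at the two ends of the path at B3LYP-D3(BJ)/def2-SVP in the gas phase. B3LYP-D3(BJ)/def2-SVP puts this step's reaction energy too high: on the same geometries ωB97M-V/def2-TZVP gives -55.6 kcal/mol.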